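The bonds to be broken in `C[C:3]1=[C:4](C2CCC2)[CH2:8][C:2](=O)[O:7][CH2:6]1>>C[C:3]([C:4](C1CCC1)=[CH2:8])=[CH2:6].O=[C:2]=[O:7]` are C8-C2 and C6-O7, and the drawn structures show no bond forming between atoms that were apart. The reactant, `C[C:3]1=[C:4](C2CCC2)[CH2:8][C:2](=O)[O:7][CH2:6]1`, is a six-membered ring that runs through C3, C4, C8, C2, O7 and C6 and back to C3; it carries a methyl group on C3, a cyclobutyl group on C4 and a carbonyl oxygen on C2. Three double bonds have to appear as the ring opens. C8-C4 rises to a double bond, C3-C6 rises to a double bond, and O7-C2 rises to a double bond. With the carbonyl oxygen already on it, C2 becomes the central carbon of carbon dioxide, `O=C=O`. C4-C3 drops to a single bond, and the remaining carbons make up the diene `C=C(C)C(=C)C1CCC1`. As drawn, from left to right, this step is a retro-hetero-Diels-Alder loss of carbon dioxide from a 3,6-dihydro-2-pyranone to a diene. The saddle point and the minima on both sides were optimised at B3LYP-D3(BJ)/def2-SVP, and each further level is a single point on those geometries. Two questions are open. How high is the barrier at each level, and what does the reaction energy come to? How far apart do the levels place these numbers? Barriers are counted from the reactant at its lowest located minimum; unless something else is named they are given in electronic energy, in the gas phase, at B3LYP-D3(BJ)/def2-SVP. For the loss of carbon dioxide from this ring, the calculation finds a barrier in electronic energy above the reactant at its lowest located minimum at B3LYP-D3(BJ)/def2-SVP in the gas phase that comes to 38.1 kcal/mol. Between the reactant and the separated products lies a 3.9 kcal/mol reaction energy in electronic energy between the separate, relaxed molecules of the two sides at B3LYP-D3(BJ)/def2-SVP in the gas phase. The first single point on these geometries yields a barrier in electronic energy above the reactant at its lowest located minimum at B3LYP-D3(BJ)/6-31G(d)//B3LYP-D3(BJ)/def2-SVP in the gas phase that comes to 36.8 kcal/mol. For the two sides of the reaction it yields a 4.7 kcal/mol reaction energy in electronic energy between the separate, relaxed molecules of the two sides at B3LYP-D3(BJ)/6-31G(d)//B3LYP-D3(BJ)/def2-SVP in the gas phase. Going from B3LYP-D3(BJ)/def2-SVP to B3LYP-D3(BJ)/6-31G(d)//B3LYP-D3(BJ)/def2-SVP, in electronic energy in the gas phase, lowers the barrier, counted from the reactant at its lowest located minimum, by 1.3 kcal/mol. At the next single point, the saddle point stands at a barrier in electronic energy above the reactant at its lowest located minimum at PBE0-D3(BJ)/def2-TZVP//B3LYP-D3(BJ)/def2-SVP in the gas phase that comes to 41.3 kcal/mol. The two sides of the reaction are separated by a 6.0 kcal/mol reaction energy in electronic energy between the separate, relaxed molecules of the two sides at PBE0-D3(BJ)/def2-TZVP//B3LYP-D3(BJ)/def2-SVP in the gas phase. Going from B3LYP-D3(BJ)/def2-SVP to PBE0-D3(BJ)/def2-TZVP//B3LYP-D3(BJ)/def2-SVP, in electronic energy in the gas phase, raises the barrier, counted from the reactant at its lowest located minimum, by 3.2 kcal/mol. For the remaining single point on the same saddle point, the calculation arrives at a barrier in electronic energy above the reactant at its lowest located minimum at ωB97X-D/6-311+G(d,p)//B3LYP-D3(BJ)/def2-SVP in the gas phase that comes to 41.5 kcal/mol. Reactant and separated products then stand apart by a 2.1 kcal/mol reaction energy in electronic energy between the separate, relaxed molecules of the two sides at ωB97X-D/6-311+G(d,p)//B3LYP-D3(BJ)/def2-SVP in the gas phase. Going from B3LYP-D3(BJ)/def2-SVP to ωB97X-D/6-311+G(d,p)//B3LYP-D3(BJ)/def2-SVP, in electronic energy in the gas phase, raises the barrier, counted from the reactant at its lowest located minimum, by 3.4 kcal/mol.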